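`CCO[CH2:6][C:4](=O)[CH:1]=[N+:9]=[N-:8]`

Reading the groups off the drawing: C1 is a diazo carbon. It carries one hydrogen and N9, and N8 stands at the end of that chain, with the formal plus charge on N9 and the formal minus charge on N8. The neighbour of C1 is C4, a ketone carbon with its oxygen double-bonded. The other neighbour of C4 is C6, a methylene carbon bearing an ethoxy group through the ether oxygen. The reactant `CCOCC(=O)C=[N+]=[N-]` is therefore a diazo ketone with an ethoxymethyl group on the carbonyl carbon, and it is the one molecule on the left. With labels, the step is `CCO[CH2:6][C:4](=O)[CH:1]=[N+:9]=[N-:8]>>CCO[CH2:6][CH:1]=[C:4]=O.[N:9]#[N:8]`.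

The step drawn here, read from left to right, is a Wolff rearrangement.

One bond forms and two break. C6-C1 forms and C6-C4 breaks: C6 changes its carbon partner from C4 to C1 and takes its two hydrogens and the ethoxy group along. C1-N9 breaks, which releases N9 and N8 as dinitrogen, `[N:9]#[N:8]`, the second molecule on the right. N9-N8 rises to a triple bond, and neither nitrogen has a formal charge any more. C4-C1 rises to a double bond. The new organic molecule `CCO[CH2:6][CH:1]=[C:4]=O` is a ketene: C4 now bears just two double bonds, one to its oxygen and one to C1, and C1 bears its hydrogen and C6.

Barriers from the reactant at its lowest located minimum, in electronic energy, in the gas phase, on geometries optimised at B3LYP-D3(BJ)/def2-SVP.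

The barrier of this step: 41.8 kcal/mol at M06-2X/def2-TZVP; 38.3 kcal/mol at ωB97M-V/def2-TZVP; the move, -3.5 kcal/mol.

The class's own record, 101 steps computed alike: a median move of -4.0 kcal/mol, eight of ten from -4.3 kcal/mol to -3.7 kcal/mol: this step lies over the upper end of that span.

The barrier at M06-2X/def2-TZVP with the class's median added came within 0.3 kcal/mol of the barrier at ωB97M-V/def2-TZVP in eight of ten or more of these steps: allow for as much on a next step of the class.

For this step the sum is 37.8 kcal/mol and the barrier at ωB97M-V/def2-TZVP 38.3 kcal/mol: 0.5 kcal/mol apart, outside the allowance; with nothing added the two barriers lie 3.5 kcal/mol apart; this step is itself among the 101 steps counted.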